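On seeing `C[C@@H](C=O)CO`, the forecaster thought of a fragmentation in a single event. In the drawn reaction, `C[C@@H:9]([CH:6]=O)[CH2:1]O>>C/[CH:9]=[CH:1]/O.O=[CH2:6]`, C6-H1 forms, C1-H1 breaks and C9-C6 breaks. C9-C1 rises to a double bond. The products are the enol `C/C=C/O` and formaldehyde, `C=O`.

How costly should such an event be? The forecaster reasoned that the migrating hydrogen would have to travel inside a small and uncomfortable cyclic arrangement. It reasoned further, mistakenly, that the carbonyl carbon should be an unwilling acceptor of a hydride-like hydrogen; an aldehyde carbon is in fact electrophilic and a classic hydride acceptor. The hydroxyl group on C1 was expected to help somewhat, and the methyl group on C9 was expected to add a little help to the forming alkene. The forecaster concluded that these aids would not be enough to make up for what it saw as the two handicaps.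

Where should the saddle point lie? The forecaster argued that the exchange of a strong single bond between carbons for a double bond plus formaldehyde should cost energy. It reasoned that the transition state should therefore look like the products. C9-C6 was expected to be largely broken there. H1 was expected to sit roughly midway between its two carbons, and it should already be clearly stretched away from C1.

What does the ring look like in the calculation? The reacting atoms C1, H1, C6 and C9 form a ring of four atoms at the saddle point, which carries a single imaginary frequency of 991i cm-1.

How long is the bond from C1 to the hydrogen? The optimised structures have C1-H1 measuring 1.11 Å at the reactant end of the path and C1-H1 measuring 1.73 Å at the transition state. On this distance, the forecast of 1.40 Å for C1-H1 is 0.33 Å shorter than the calculated value.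

What of the bond between the two carbons that part? The computed geometry shows C9-C6 measuring 1.52 Å at the reactant end of the path and then C9-C6 measuring 1.70 Å at the transition state. The forecast of 2.15 Å for C9-C6 is 0.45 Å longer than the calculated value.

The new bond to hydrogen completes the geometry: the saddle point has C6-H1 measuring 1.24 Å, and the separated formaldehyde has C6-H1 measuring 1.12 Å at the product end of the path.

How far has each bond come? A convention is needed here: by bond order is meant the Wiberg bond order in the IAO basis, by charge the IAO charge, at B3LYP-D3(BJ)/def2-SVP. By that count, C1-H1 has covered 79% of the way to its product bond order at the transition state, and C6-H1 has covered 72% of the way to its product bond order. For the bond between the carbons, C9-C6 has covered 29% of the way to its product bond order. Across the set, the three forming and breaking bonds have made 60% of their change in bond order on average. As to the place of the saddle point on the path, the blind forecast that the transition state would be late does not hold: this is a central transition state.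

How high is the climb? For the energies, barriers are counted from the minimum at the reactant end of the path; unless something else is named they are given in electronic energy, in the gas phase, at M06-2X/def2-TZVP//B3LYP-D3(BJ)/def2-SVP. The fragmentation itself comes out with a 23.4 kcal/mol reaction energy in electronic energy between the minima at the two ends of the path at M06-2X/def2-TZVP//B3LYP-D3(BJ)/def2-SVP in the gas phase. The calculation finds a 69.4 kcal/mol barrier in electronic energy above the minimum at the reactant end of the path at M06-2X/def2-TZVP//B3LYP-D3(BJ)/def2-SVP in the gas phase. For this quantity, the blind forecast of 70.0 kcal/mol for the barrier in electronic energy above the minimum at the reactant end of the path at M06-2X/def2-TZVP//B3LYP-D3(BJ)/def2-SVP in the gas phase lies 0.6 kcal/mol over the calculated value and counts as a hit.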